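We start at the reactant end of the path, with both partners on the board and every bond as it stands on the left of the arrow. Here is the step as drawn: `CC(C)(c1ccoc1)[C:4]#[CH:3].C[S:6][OH:5]>>CC(C)(c1ccoc1)/[CH:4]=[CH:3]/[S@@:6](C)=[O:5]`.

On the left we have a terminal alkyne. C3 carries one hydrogen and is the outer carbon of the triple bond, while C4 is the inner one, joined to a quaternary carbon that bears two methyl groups and a five-membered ring holding one oxygen. The second partner is small: S6 carries a methyl group and O5, and O5 carries H5.

On the right, the former H5 is bonded to C4 and S6 is bonded to C3, so the drawing asks for three changes: C4-H5 forms, C3-S6 forms, O5-H5 breaks. C4-C3 is drawn triple on the left and double on the right, and S6 ends up with a double bond to O5 and its methyl group still attached. The drawn product has S6 and the quaternary carbon on opposite sides of C4-C3. The quaternary carbon, its methyl groups and the ring take part in none of the drawn changes.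

The step drawn here, read from left to right, is a syn addition of a sulfenic acid to an alkyne over five centres, giving the vinyl sulfoxide.

Each alkyne carbon receives one new bond, and the hydrogen that C4 receives is the one that O5 gives up. We want energies and bond orders as we walk, so two conventions go on the board. What follows is electronic energy at B3LYP-D3(BJ)/def2-SVP in the gas phase wherever nothing else is named, with each barrier counted from the complex of the two partners. The bond orders are of Wiberg's kind, in the IAO basis and the charges are IAO charges.

Now we walk. The atoms to watch are H5, O5, C4, C3 and S6, and the three bonds on our list give us the distances to note down. 2% into the stretch of the path in which the bonds change, the electronic energy at B3LYP-D3(BJ)/def2-SVP in the gas phase stands at 9.0 kcal/mol above the complex of the two partners; C4-H5 is 1.91 Å long (bond order 0.07), C3-S6 is 2.80 Å long (0.07), O5-H5 is 0.99 Å long (0.79).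

Where on the path does the transition state lie? The transition state is reached at 43% of the stretch of the path in which the bonds change. How high is it? The climb comes out as a 19.3 kcal/mol barrier in electronic energy above the complex of the two partners at B3LYP-D3(BJ)/def2-SVP in the gas phase. Beside it the calculation sets a 22.3 kcal/mol barrier in electronic energy above the complex of the two partners at ωB97M-V/def2-TZVP//B3LYP-D3(BJ)/def2-SVP in the gas phase.

How far have the forming and breaking bonds come there? The three forming and breaking bonds have made 41% of their change in bond order at the transition state, on average: by that measure (under 40% early, over 60% late) it is central; where it lies on the way, in per cent of the stretch, is another measure.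

At that saddle point we read our three bonds again, C4-H5, C3-S6 and O5-H5. 43% into the stretch of the path in which the bonds change, the electronic energy at B3LYP-D3(BJ)/def2-SVP in the gas phase stands at 19.3 kcal/mol above the complex of the two partners; C4-H5 is 1.42 Å long (bond order 0.37), C3-S6 is 2.38 Å long (0.39), O5-H5 is 1.18 Å long (0.51).

The point at 43% of that stretch is not the path's end: its energy stands 34.2 kcal/mol above the minimum at the product end of the path. The calculation gives a reaction energy of -14.9 kcal/mol in electronic energy between the minima at the two ends of the path at B3LYP-D3(BJ)/def2-SVP in the gas phase.

Do O5-H5 and C4-H5 change together or one after the other? Along the path O5-H5 and C4-H5 change together. The def2-SVP basis is too small for the bonds of oxidised sulfur. B3LYP-D3(BJ)/def2-SVP puts this step's reaction energy too high: on the same geometries ωB97M-V/def2-TZVP gives -23.6 kcal/mol.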